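Two reactions to keep side by side: `CC(C)(C)/[CH:8]=[N+:9](/C)[O-:3].C1[CH:7]=[CH:4]1>>CC(C)(C)[C@@H:8]1[N:9](C)[O:3][C@@H:4]2C[C@H:7]12` and `C/[CH:8]=[N+:9](/C)[O-:3].C1[CH:7]=[CH:4]1>>C[C@H:8]1[N:9](C)[O:3][C@H:4]2C[C@@H:7]12`. The two reactions shown share their class: either one, taken from left to right as drawn, is a 1,3-dipolar cycloaddition of a nitrone to an alkene.

Same in both: the left-hand side holds cyclopropene, a three-membered ring with its double bond between C7 and C4, and a nitrone, with C8 double-bonded to N9, a positive formal charge on N9, and O3 single-bonded to N9 and carrying a negative formal charge. The right-hand side holds one bicyclic molecule: a five-membered ring of C8, N9, O3, C4 and C7, sharing the C7-C4 edge with the three-membered ring. Two bonds are new on the right: C8-C7 forms, and O3-C4 forms. The two double bonds are gone: C8-N9 drops to a single bond, and C7-C4 drops to a single bond. The formal charges on N9 and O3 are gone as well.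

The changed group: the tert-butyl member has a tert-butyl group on C8, and the methyl member has a methyl group on C8. Careful, the methyl group on N9 is a separate one, present in both members. C8 is itself an atom whose bonds change. On the left the group sits on the doubly bonded carbon of the nitrone; on the right it sits on the ring carbon bonded to N9 and C7.

The four reaction energies are electronic energies, computed for the gas phase; at neither level is a structure relaxed again: reactants and products stand as optimised at B3LYP-D3(BJ)/def2-SVP; right-hand side less left-hand side, taken between the separate, relaxed molecules of the two sides: that is either member's reaction energy; a difference of 1.0 kcal/mol or less is too close to call; above that, the lower reaction energy is the more negative or less positive one.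

Taken at B3LYP/def2-SVP, the reaction energy is -43.6 kcal/mol in the tert-butyl member's case and -48.0 kcal/mol in the methyl member's, so that the methyl member lies 4.4 kcal/mol lower.

The tert-butyl member's reaction energy at B3LYP-D3(BJ)/def2-SVP amounts to -51.3 kcal/mol, the methyl member's to -53.8 kcal/mol, so that the methyl member lies 2.5 kcal/mol lower.

The difference, the methyl member's reaction energy less the tert-butyl member's, is itself a reaction energy: that of a formal exchange, the methyl member's reaction run forwards and the tert-butyl member's run backwards.

The tert-butyl member's reaction energy shifts by -7.7 kcal/mol between B3LYP/def2-SVP and B3LYP-D3(BJ)/def2-SVP; the methyl member's shifts by -5.8 kcal/mol; that takes the difference from -4.4 kcal/mol to -2.5 kcal/mol: a change of 1.9 kcal/mol.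

From 353 reactions of this class 286 pairs were formed and counted: the median shift of a reaction energy is 6.9 kcal/mol in size, the median change of a difference 0.7 kcal/mol; eight in ten differences change by 1.4 kcal/mol or less; for the 188 pairs that can be ranked at B3LYP/def2-SVP, the ranking at B3LYP-D3(BJ)/def2-SVP is the same in 165, reversed in 2 and too close to call in 21; that count includes this pair.

In the case of one more pair from this class, the difference at B3LYP/def2-SVP serves as the estimate at B3LYP-D3(BJ)/def2-SVP, to within 1.4 kcal/mol eight times out of ten; the lower member stays the lower in 165 of 188 pairs that can be ranked; the 0.7 kcal/mol of a difference compares with 6.9 kcal/mol for a reaction energy on its own: at least double; what is measured is the change of level, not the error of either level.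

For this pair the rule is off by 1.9 kcal/mol, a miss outside the 1.4 kcal/mol that covers eight pairs in ten; the methyl member stays the lower member, at B3LYP/def2-SVP and at B3LYP-D3(BJ)/def2-SVP.

How often such an estimate holds was counted on some computed cases of the class; for further cases it may hold less often.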